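`CC(C)(C)OC(=O)[CH:6]=[N+:8]=[N-:4].Br[C:2]#[CH:9]`

Let us draw the ring of five atoms in which the bonds change: C6, N8 and N4 come from the diazo compound, C2 and C9 from the alkyne. On the board we have `CC(C)(C)OC(=O)[CH:6]=[N+:8]=[N-:4]` on the left and `Br[C:2]#[CH:9]` on the right, and the whole change is `CC(C)(C)OC(=O)[CH:6]=[N+:8]=[N-:4].Br[C:2]#[CH:9]>>CC(C)(C)OC(=O)[C@H:6]1[N:8]=[N:4][CH:9]=[C:2]1Br`. In the diazo ester, C6 carries a hydrogen and the tert-butyl ester group, N8 is the central nitrogen with the formal positive charge, and N4 is the terminal nitrogen with the formal negative charge. In the alkyne, C2 carries the bromine and C9 carries the hydrogen.

What has to happen, read from the drawings alone? C6-C2 forms, and N4-C9 forms, and with these two new bonds a five-membered ring closes in `CC(C)(C)OC(=O)[C@H:6]1[N:8]=[N:4][CH:9]=[C:2]1Br`. Inside the diazo unit, C6-N8 drops to a single bond. In the alkyne, the triple bond C2-C9 ends as a double bond in the product, with the bromine still on C2, next to the carbon that holds the ester group.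

So we have questions for the path. Where along it does the transition state lie? How high is it? How long are the two new bonds when we are in the middle of the change, and where do they stand at the end? Does the path have one stage or several?

We need conventions to go on. For anything we say about bonding, charges are IAO charges and bond orders are Wiberg bond orders in the IAO basis. For the energies, the level is B3LYP-D3(BJ)/def2-SVP in the gas phase and the energies are given in electronic energy, unless something else is named; a barrier is counted from the complex of the two partners.

Now we walk from the reactant end. The thing to find is the top of the profile, and in the calculation the transition state lies at 31% of the stretch of the path in which the bonds change. The height of that top comes out as a barrier of 19.8 kcal/mol in electronic energy above the complex of the two partners at B3LYP-D3(BJ)/def2-SVP in the gas phase. Right beside it we write the single-point value on the same geometry, a barrier of 23.1 kcal/mol in electronic energy above the complex of the two partners at ωB97M-V/def2-TZVP//B3LYP-D3(BJ)/def2-SVP in the gas phase. As for the character of this saddle point, judged by how far the bond changes have come, the transition state is early.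

Past the top, we look at the two contacts that close the ring, the carbon-carbon one at the ester end and the nitrogen-carbon one at the terminal nitrogen. Near the middle of the stretch, 51% into the stretch of the path in which the bonds change, the electronic energy at B3LYP-D3(BJ)/def2-SVP in the gas phase stands at 11.3 kcal/mol above the complex of the two partners; C6-C2 is 1.98 Å long (bond order 0.62), N4-C9 is 2.10 Å long (0.53). For each of the two we can also note the point of the path that marks its own midpoint: C6-C2 is half changed at 44% of the stretch of the path in which the bonds change, and N4-C9 is half changed at 53% of that stretch. On the number of stages, the path has a single stage.

What remains is the product end, where we look at the closed ring and at the energy there: 99% into the stretch of the path in which the bonds change, the electronic energy at B3LYP-D3(BJ)/def2-SVP in the gas phase stands at 37.5 kcal/mol below the complex of the two partners; C6-C2 is 1.53 Å long (bond order 0.98), N4-C9 is 1.53 Å long (1.02).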